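`CS[C:7](=[S:8])[O:5][c:4]1cccc(-c2ccccc2F)c1`

Start with what is drawn, and trust nothing else yet. C7 carries three groups: a methylthio group, a doubly bonded S8, and O5. O5 in turn joins C4 of a benzene ring, and that ring bears, meta to C4, a second benzene ring with a fluorine on the carbon next to the link. The reaction as drawn is `CS[C:7](=[S:8])[O:5][c:4]1cccc(-c2ccccc2F)c1>>CS[C:7]([S:8][c:4]1cccc(-c2ccccc2F)c1)=[O:5]`. The methylthio group stays on C7 on both sides. The new bond is C4-S8, and C4-O5 is lost. O5-C7 rises to a double bond, and C7-S8 drops to a single bond.

The step drawn here, read from left to right, is a 1,3 shift of an aryl group from oxygen to sulfur in O-aryl thiono compounds.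

What has to be known? How high does the saddle point between these two minima stand, and is that height one number or several? A number needs its terms first: the setting, unless another is named: electronic energy, ωB97M-V/def2-TZVP//B3LYP-D3(BJ)/def2-SVP, the gas phase, with a barrier measured from the reactant at its lowest located minimum. On those terms the step has a 41.7 kcal/mol barrier above the reactant at its lowest located minimum, in electronic energy at ωB97M-V/def2-TZVP//B3LYP-D3(BJ)/def2-SVP in the gas phase.

A sceptic asks next what a bare electronic energy leaves out. Zero-point energy is the vibrational energy that a molecule keeps even at absolute zero. With that term counted, the step has a 40.0 kcal/mol barrier above the reactant at its lowest located minimum, in electronic energy with zero-point energy at ωB97M-V/def2-TZVP//B3LYP-D3(BJ)/def2-SVP in the gas phase. Beside it stands a second figure: the barrier, counted from the reactant at its lowest located minimum, falls by 1.7 kcal/mol when electronic energy with zero-point energy takes the place of electronic energy at B3LYP-D3(BJ)/def2-SVP in the gas phase.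

What does thermal energy do to this? The step shows a 40.0 kcal/mol barrier above the reactant at its lowest located minimum, in enthalpy at ωB97M-V/def2-TZVP//B3LYP-D3(BJ)/def2-SVP in the gas phase. Its companion: the barrier, counted from the reactant at its lowest located minimum, falls by 1.7 kcal/mol when enthalpy takes the place of electronic energy at B3LYP-D3(BJ)/def2-SVP in the gas phase.

And free energy? Here the step has a 41.0 kcal/mol barrier above the reactant at its lowest located minimum, in free energy (harmonic, 1 atm) at ωB97M-V/def2-TZVP//B3LYP-D3(BJ)/def2-SVP in the gas phase. Its companion: the barrier, counted from the reactant at its lowest located minimum, moves by 0.7 kcal/mol when free energy (harmonic, 1 atm) takes the place of electronic energy at B3LYP-D3(BJ)/def2-SVP in the gas phase: the two values count as about the same. Does the treatment of the low modes matter? The step then has a 40.4 kcal/mol barrier above the reactant at its lowest located minimum, in free energy (low modes after Grimme, 1 atm) at ωB97M-V/def2-TZVP//B3LYP-D3(BJ)/def2-SVP in the gas phase. Does the standard state matter? The calculation places the saddle point at a 40.4 kcal/mol barrier above the reactant at its lowest located minimum, in free energy (low modes after Grimme, 1 M) at ωB97M-V/def2-TZVP//B3LYP-D3(BJ)/def2-SVP in the gas phase. Its companion: the barrier, counted from the reactant at its lowest located minimum, falls by 1.3 kcal/mol when free energy (low modes after Grimme, 1 M) takes the place of electronic energy at B3LYP-D3(BJ)/def2-SVP in the gas phase.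

All of this rests on one set of geometries. What happens when the structures stay and the method changes? With the saddle point and the minima on both sides kept as optimised at B3LYP-D3(BJ)/def2-SVP, the barrier in electronic energy above the reactant at its lowest located minimum in the gas phase comes to 40.3 kcal/mol at B3LYP-D3(BJ)/def2-SVP, 43.7 kcal/mol at M06-2X/6-311+G(d,p), 41.8 kcal/mol at ωB97X-D/6-311+G(d,p), 44.5 kcal/mol at ωB97X-D/def2-SVP and 41.7 kcal/mol at ωB97M-V/def2-TZVP.

Now the gaps, one at a time. With B3LYP-D3(BJ)/def2-SVP as the reference, M06-2X/6-311+G(d,p)//B3LYP-D3(BJ)/def2-SVP gives a barrier, counted from the reactant at its lowest located minimum, that is 3.4 kcal/mol higher, in electronic energy in the gas phase. Next, with B3LYP-D3(BJ)/def2-SVP as the reference, ωB97X-D/6-311+G(d,p)//B3LYP-D3(BJ)/def2-SVP gives a barrier, counted from the reactant at its lowest located minimum, that is 1.5 kcal/mol higher, in electronic energy in the gas phase. Last, with B3LYP-D3(BJ)/def2-SVP as the reference, ωB97X-D/def2-SVP//B3LYP-D3(BJ)/def2-SVP gives a barrier, counted from the reactant at its lowest located minimum, that is 4.2 kcal/mol higher, in electronic energy in the gas phase.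

One question remains: does a surrounding continuum move the saddle point relative to the reactant? The calculation answers for two media, each in two models. For the first, going from the gas phase to a conductor-like polarizable continuum model of acetonitrile at B3LYP-D3(BJ)/def2-SVP, in electronic energy, raises the barrier, counted from the reactant at its lowest located minimum, by 1.1 kcal/mol. Likewise, going from the gas phase to the SMD (solvation model based on density) continuum model of acetonitrile at B3LYP-D3(BJ)/def2-SVP, in electronic energy, raises the barrier, counted from the reactant at its lowest located minimum, by 1.1 kcal/mol. For the second, going from the gas phase to a conductor-like polarizable continuum model of toluene at B3LYP-D3(BJ)/def2-SVP, in electronic energy, moves the barrier, counted from the reactant at its lowest located minimum, by 0.5 kcal/mol: the two values count as about the same. Likewise, going from the gas phase to the SMD (solvation model based on density) continuum model of toluene at B3LYP-D3(BJ)/def2-SVP, in electronic energy, moves the barrier, counted from the reactant at its lowest located minimum, by 0.5 kcal/mol: the two values count as about the same.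

Where does the step lead? The step has a reaction energy of -15.3 kcal/mol between the minima at the two ends of the path, in electronic energy at ωB97M-V/def2-TZVP//B3LYP-D3(BJ)/def2-SVP in the gas phase. The calculation also gives a reaction energy of -14.1 kcal/mol between the minima at the two ends of the path, in electronic energy at B3LYP-D3(BJ)/def2-SVP in the gas phase.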